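What does one methylene, slipped between the oxygen and the alkene, do to the two new bonds of this ring closure? To judge that, the reaction has to be in view: `C=C/[CH:6]=[N+:1](\C)[CH2-:2].COC[CH:7]=[CH2:4]>>C=C[C@H:6]1[N:1](C)[CH2:2][CH2:4][C@@H:7]1COC`. This is the methoxymethyl member, with the alkene `[CH2:4]=[CH:7]COC`; the methoxy member takes `[CH2:4]=[CH:7]OC` and meets the same partner, `C=C/[CH:6]=[N+:1](/[CH2-:2])C`. C6-C7 and C2-C4 form, C6-N1 drops to a single bond, C7-C4 drops to a single bond, and a ring of five atoms closes through N1, C2, C4, C7 and C6. The varied group stands on C7, an atom that gains a bond: in the methoxy member the oxygen sits directly on C7, and in the methoxymethyl member a methylene stands between that oxygen and C7.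

Two things have to be known. Does the barrier change at all? And what differs at C6-C7 and at C2-C4 when the two saddle points are set side by side?

Before any energy, the terms must be fixed: the level is ωB97M-V/def2-TZVP//B3LYP-D3(BJ)/def2-SVP in the gas phase, the energies are given in electronic energy and a barrier is counted from the separated molecules, unless something else is named. In the calculation, going from the methoxy member to the methoxymethyl member lowers the barrier in electronic energy above the separated molecules at ωB97M-V/def2-TZVP//B3LYP-D3(BJ)/def2-SVP in the gas phase by 6.6 kcal/mol, from 5.0 kcal/mol to -1.6 kcal/mol.

A barrier alone names no bond. The forming bond on the changed carbon is C6-C7, and its length is the next thing to check. The computed saddle points answer: C6-C7 at the transition state of the methoxy member, 2.46 Å, is shorter than that bond at the transition state of the methoxymethyl member, 2.54 Å. C2-C4 starts at C4, the alkene carbon next to C7, and its distance needs the same test. For this bond, C2-C4 at the transition state of the methoxymethyl member, 2.38 Å, is longer than that bond at the transition state of the methoxy member, 2.27 Å. Each member also has its own pair of distances to compare: C2-C4 at the transition state of the methoxy member, 2.27 Å, is shorter than C6-C7, 2.46 Å, and C2-C4 at the transition state of the methoxymethyl member, 2.38 Å, is shorter than C6-C7, 2.54 Å.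

Distance is one gauge of a forming bond; its order is another. Bond orders are Wiberg bond orders in the IAO basis, at B3LYP-D3(BJ)/def2-SVP. How far have the forming bonds come? The mean share of their change in bond order that the two forming bonds have made at the transition state of the methoxy member, 30%, is larger than that at the transition state of the methoxymethyl member, 22%. Where on the path do the saddle points stand? The transition state is early in both members. How evenly do the two bonds form? The synchronicity at the transition state of the methoxy member, 0.84, and that at the transition state of the methoxymethyl member, 0.83, are about the same.

Where does each path end? The reaction energy in electronic energy between the separate, relaxed molecules of the two sides at ωB97M-V/def2-TZVP//B3LYP-D3(BJ)/def2-SVP in the gas phase for the methoxymethyl member, -72.2 kcal/mol, is lower than that for the methoxy member, -65.9 kcal/mol.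

Does the gap between the members hang on the method behind the energy? In the calculation, the barrier in electronic energy above the separated molecules at B3LYP-D3(BJ)/def2-SVP in the gas phase for the methoxymethyl member, -4.0 kcal/mol, is lower than that for the methoxy member, 2.1 kcal/mol.

Which way does the C2-C4 distance go with the barrier in this pair?

In this pair the lower barrier in electronic energy above the separated molecules at ωB97M-V/def2-TZVP//B3LYP-D3(BJ)/def2-SVP in the gas phase goes with the longer C2-C4 distance at the transition state.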